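`C=[C:5]([O:8][CH:2]=O)[O:6]N`

The ring of atoms in which the bonds change holds four atoms at the saddle point, C2, O6, C5 and O8, in the reaction `C=[C:5]([O:8][CH:2]=O)[O:6]N>>C=[C:5]=[O:8].N[O:6][CH:2]=O`. The steps of one class all share one pattern of changing bonds between the same elements; in this step a carbon-oxygen bond forms, two carbon-oxygen bonds break and a carbon-oxygen single bond becomes a double bond; the members are steps that start from one molecule, taken from two public data sets and computed anew. Membership goes by the changing bonds and by which of them share an atom, not by what else the molecule bears; the largest member has 10 non-hydrogen atoms. The reactant is a single small molecule built around C5, a carbon that carries a double bond to a methylene end and single bonds to two oxygen atoms. One of these oxygens, O6, bears an amino group through an oxygen-nitrogen single bond. The other, O8, bears C2, the carbon of a formyl group, which holds one hydrogen and a doubly bonded oxygen. In the drawn reactant, C2 and O6 are linked through the chain of O8 and C5, with no bond between them. In this step C2-O6 forms, while C2-O8 breaks and C5-O6 breaks. C5-O8 rises to a double bond. One molecule becomes two. The first is ketene, `C=[C:5]=[O:8]`, in which C5 bears two double bonds, one to the methylene carbon and a new one to O8. The second is `N[O:6][CH:2]=O`, in which the formyl carbon C2 now bears O6, and O6 links that formyl group to the amino nitrogen. One level throughout, B3LYP-D3(BJ)/def2-SVP, geometries and harmonic frequencies included; 298.15 K, an ideal gas at 1 atm; in this class one molecule passes through the saddle point; each barrier is taken from the minimum at the reactant end of the path. To reach a free energy of activation the electronic barrier is corrected for zero-point energy, for thermal enthalpy and, through minus the temperature times its change, for entropy. For this step the calculation gives 41.8 kcal/mol in electronic energy and 40.8 kcal/mol in free energy: its correction is -1.0 kcal/mol. 110 steps counted for the class: a median correction of -2.1 kcal/mol, four in five between -3.4 kcal/mol and -0.9 kcal/mol; this step's correction lies inside that range. An estimate for a further step of the class: its electronic barrier with 2.1 kcal/mol taken off, give or take 1.3 kcal/mol; at least four counted steps in five bear that out. For this step the median correction gives 39.7 kcal/mol, the computed barrier 40.8 kcal/mol: a gap of 1.1 kcal/mol, inside the margin.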